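`O=[S:1]1(=O)[CH2:8][CH:2]=[CH:4][C@@H:9]1c1ccccc1Cl`

Two bonds have to break in this step, C8-S1 and C9-S1, and both end at S1, the sulfur atom that leaves with its two oxygens as `O=S=O`. No new bond joins two atoms that were apart. C8-C2 rises to a double bond, C4-C9 rises to a double bond, and C2-C4 drops to a single bond. The ring drawn in `O=[S:1]1(=O)[CH2:8][CH:2]=[CH:4][C@@H:9]1c1ccccc1Cl` has five members. Its carbon atoms run from C8 through C2 and C4 to C9, and C9 bears an aryl ring with a chlorine atom ortho to the point of attachment. What remains of the ring is the open chain of the diene `[CH2:8]=[CH:2]/[CH:4]=[CH:9]/c1ccccc1Cl`, with the aryl ring still on C9.

How high is the saddle point that lies between `O=S1(=O)CC=C[C@@H]1c1ccccc1Cl` and these two products? And does one saddle point have one height, or several, according to the kind of energy quoted? Unless something else is named, an energy here is an electronic energy at ωB97M-V/def2-TZVP on geometries from B3LYP-D3(BJ)/def2-SVP in the gas phase, and a barrier is counted from the reactant at its lowest located minimum. On this footing, the calculation assigns the saddle point a 29.0 kcal/mol barrier in electronic energy above the reactant at its lowest located minimum at ωB97M-V/def2-TZVP//B3LYP-D3(BJ)/def2-SVP in the gas phase.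

The account now moves away from the bare electronic energy, one kind of energy at a time. The first term to enter is the zero-point energy. Going from electronic energy to electronic energy with zero-point energy at B3LYP-D3(BJ)/def2-SVP in the gas phase lowers the barrier, counted from the reactant at its lowest located minimum, by 1.8 kcal/mol. The saddle point now carries a 27.1 kcal/mol barrier in electronic energy with zero-point energy above the reactant at its lowest located minimum at ωB97M-V/def2-TZVP//B3LYP-D3(BJ)/def2-SVP in the gas phase. Enthalpy is the next kind. Going from electronic energy to enthalpy at B3LYP-D3(BJ)/def2-SVP in the gas phase lowers the barrier, counted from the reactant at its lowest located minimum, by 1.4 kcal/mol. The computed value for the saddle point is a 27.6 kcal/mol barrier in enthalpy above the reactant at its lowest located minimum at ωB97M-V/def2-TZVP//B3LYP-D3(BJ)/def2-SVP in the gas phase. Free energy comes next, at first with every vibration treated as harmonic. Going from electronic energy to free energy (harmonic, 1 atm) at B3LYP-D3(BJ)/def2-SVP in the gas phase lowers the barrier, counted from the reactant at its lowest located minimum, by 3.0 kcal/mol. For this treatment the saddle point has a 25.9 kcal/mol barrier in free energy (harmonic, 1 atm) above the reactant at its lowest located minimum at ωB97M-V/def2-TZVP//B3LYP-D3(BJ)/def2-SVP in the gas phase.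

The soft vibrations are the next setting. The treatment of low modes after Grimme gives each vibration an entropy between that of a harmonic oscillator and that of a free rotor, closer to the rotor the softer the vibration, and it leaves zero-point energy and enthalpy harmonic. Going from electronic energy to free energy (low modes after Grimme, 1 atm) at B3LYP-D3(BJ)/def2-SVP in the gas phase lowers the barrier, counted from the reactant at its lowest located minimum, by 2.7 kcal/mol. With this treatment the calculation arrives at a 26.3 kcal/mol barrier in free energy (low modes after Grimme, 1 atm) above the reactant at its lowest located minimum at ωB97M-V/def2-TZVP//B3LYP-D3(BJ)/def2-SVP in the gas phase.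

Last comes the standard state, here the change from the pressure-based one to the molar one, for both treatments of the vibrations. On the harmonic side, the saddle point carries a 25.9 kcal/mol barrier in free energy (harmonic, 1 M) above the reactant at its lowest located minimum at ωB97M-V/def2-TZVP//B3LYP-D3(BJ)/def2-SVP in the gas phase. With the low modes after Grimme, the same saddle point carries a 26.3 kcal/mol barrier in free energy (low modes after Grimme, 1 M) above the reactant at its lowest located minimum at ωB97M-V/def2-TZVP//B3LYP-D3(BJ)/def2-SVP in the gas phase.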